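`C[C:5]([CH:2]=[CH2:6])=[CH2:8].C[CH:4]=[S:9]>>C[C:5]1=[CH:2][CH2:6][S:9][C@H:4](C)[CH2:8]1`

`C[C:5]([CH:2]=[CH2:6])=[CH2:8].c1ccc([CH:4]=[S:9])cc1>>C[C:5]1=[CH:2][CH2:6][S:9][C@H:4](c2ccccc2)[CH2:8]1`

Each of the two reactions drawn here, read from left to right, is a hetero-Diels-Alder reaction of a diene with a thiocarbonyl compound.

The diene is the same in the methyl member and the phenyl member: it is isoprene, in which C5 carries a methyl group and is double-bonded to C8 and single-bonded to C2, while C2 is double-bonded to C6. The bond changes are the same as well. Two bonds form, C8-C4 and C6-S9, each joining a terminal carbon of the diene to one end of the carbon-sulfur double bond. No bond breaks outright. Within the diene, C8-C5 drops to a single bond, C2-C6 drops to a single bond and C5-C2 rises to a double bond; in the partner, C4-S9 drops to a single bond. The partner is where the two members part. In the methyl member it is thioacetaldehyde, with a methyl group on C4; in the phenyl member it is thiobenzaldehyde, with a phenyl group on C4. This one changed group sits directly on C4, an atom that gains a bond. Each product is a six-membered ring of C5, C2, C6, S9, C4 and C8, with sulfur as its one heteroatom, a double bond between C5 and C2, the methyl group of the diene on C5 and the changed group on C4.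

Electronic energy and the level B3LYP-D3(BJ)/def2-SVP apply to every barrier here; one set of geometries, from the gas phase, serves both media; no lower barrier is named where the two lie within 1.0 kcal/mol; a barrier means, for both members, the height above the separated molecules. The barriers in the gas phase are 4.6 kcal/mol for the methyl member and 3.1 kcal/mol for the phenyl member, a gap of 1.5 kcal/mol with the phenyl member as the lower. The methyl member comes to a barrier of 4.3 kcal/mol in a conductor-like polarizable continuum model of acetonitrile, the phenyl member to one of 3.4 kcal/mol: 0.9 kcal/mol apart, and so too close to call. The barriers move by -0.3 kcal/mol for the methyl member and by +0.3 kcal/mol for the phenyl member between the gas phase and the conductor-like model of acetonitrile; the phenyl member's barrier less the methyl member's makes a gap of -1.5 kcal/mol before the change and of -0.9 kcal/mol after, a move of 0.6 kcal/mol. Over 80 counted pairs, made of 107 reactions of this class, barriers move by 0.8 kcal/mol in the median, gaps by 0.4 kcal/mol, each taken without its sign; in eight of ten pairs the gap moves by 0.7 kcal/mol at most; taken over the 57 pairs whose gap is called in the gas phase: the same order in the conductor-like model of acetonitrile in 55, the other order in none, too close to call in 2; this pair is one of those counted. Should a further pair of this class come up, the gap in the gas phase stands for the gap in the conductor-like model of acetonitrile, give or take 0.7 kcal/mol in eight cases of ten; a barrier by itself moves by 0.8 kcal/mol in the median, at least twice as far as a gap (0.4 kcal/mol); the 0.7 kcal/mol comes from the spread of the gaps' moves and says nothing of the error of the continuum model. For this pair the gap's move is 0.6 kcal/mol: within the 0.7 kcal/mol that covers eight cases of ten; the pair's order, called in the gas phase, comes too close to call in the conductor-like model of acetonitrile.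

How often such an estimate holds was counted on some computed cases of the class; for further cases it may hold less often.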